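`c1ccc(CC[C:7]#[CH:2])cc1.Cl[B:6](Cl)[Cl:9]`

C7-B6, C2-Cl9 and B6-Cl9 are the three bonds to track, read off this drawing: `c1ccc(CC[C:7]#[CH:2])cc1.Cl[B:6](Cl)[Cl:9]>>Cl[B:6](Cl)/[C:7](CCc1ccccc1)=[CH:2]\[Cl:9]`. As drawn, from left to right, this step is a haloboration of an alkyne, boron and the halogen adding to one side over four centres. Two molecules stand on the left. One is a terminal alkyne: C2 is the end carbon of the triple bond and carries one hydrogen, while C7 is the inner carbon and carries a two-carbon chain ending in a phenyl ring. The other is boron trichloride, with B6 bonded to three chlorines, one of them Cl9. The right side is a single molecule, an alkenyl dichloroborane. New on this side are C7-B6, joining the inner alkyne carbon to boron, and C2-Cl9, joining the end carbon to chlorine. Gone is B6-Cl9: Cl9 passes from B6 to C2. C7-C2 is drawn as a triple bond on the left and as a double bond on the right. In the product, C7 carries B6 and the chain, C2 carries Cl9 and the hydrogen, and B6 carries two chlorines beside C7. Across the double bond, B6 stands cis to Cl9 and the chain stands trans to it. One set of geometries, optimised at B3LYP-D3(BJ)/def2-SVP, serves both levels; all energies are electronic energies in the gas phase; reaction energies are differences between the separate, relaxed molecules of the two sides. This step's reaction energy reads -20.9 kcal/mol at B3LYP-D3(BJ)/def2-SVP and -16.9 kcal/mol at ωB97M-V/def2-TZVP: a shift of +4.0 kcal/mol. For this class (62 counted steps), the median shift is +3.8 kcal/mol, with eight of ten between +2.6 kcal/mol and +4.3 kcal/mol; this step is among those counted and lies inside that span. For a further step of this class, add 3.8 kcal/mol to its reaction energy at B3LYP-D3(BJ)/def2-SVP to estimate the one at ωB97M-V/def2-TZVP, usually to within 1.2 kcal/mol, as far as that span reaches from the median; it is the shift's spread that the margin measures: how near either level comes to the true value is another matter. Worked on this step, -20.9 kcal/mol plus 3.8 kcal/mol makes -17.1 kcal/mol; at ωB97M-V/def2-TZVP the calculation gives -16.9 kcal/mol, 0.2 kcal/mol away, inside the margin.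

How often such an estimate holds was counted on some computed cases of the class; for further cases it may hold less often.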